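`[CH:4]#[N+:6][CH2-:3].CCOC(=O)[CH:5]=[C:8](C)C>>CCOC(=O)[C@H:5]1[CH2:3][N:6]=[CH:4][C:8]1(C)C`

`C[C:4]#[N+:6][CH2-:3].CCOC(=O)[CH:5]=[C:8](C)C>>CCOC(=O)[C@@H:5]1[CH2:3][N:6]=[C:4](C)[C:8]1(C)C`

Taken from left to right as drawn, each of the two reactions is a 1,3-dipolar cycloaddition of a nitrile ylide to an alkene.

Swap one group and you have the other reaction: C4 carries a hydrogen in the hydrogen member and a methyl group in the methyl member. Left-hand side, each member: two molecules. One is the nitrile ylide, a chain of C4, N6 and C3, with a triple bond from C4 to N6, a formal plus on N6 and a formal minus on the methylene end C3. The other is the alkene, with C5 double-bonded to C8; the ethyl ester group is on C5, and two methyl groups are on C8. Right-hand side, each member: one molecule, a five-membered ring with one nitrogen in it and no formal charges. Round the ring the order is C3, N6, C4, C8, C5. In both members, C4-C8 forms and C3-C5 forms. C8-C5 drops to a single bond, and the carbon-nitrogen triple bond is a double bond in the ring. No bond is gone altogether. The changed group sits directly on C4, an atom whose bonds change, on both sides: on the carbon of the triple bond at the left, on the carbon of the ring double bond at the right.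

Lower means further towards the negative; at 1.0 kcal/mol or less apart, two reaction energies are too close to call; what is compared throughout is the electronic reaction energy in the gas phase; at neither level is a structure relaxed again: reactants and products stand as optimised at B3LYP-D3(BJ)/def2-SVP; for both members the reaction energy is taken between the separate, relaxed molecules of the two sides, right-hand side less left-hand side. Taken at B3LYP/def2-SVP, the reaction energy is -57.4 kcal/mol in the hydrogen member's case and -57.1 kcal/mol in the methyl member's; with a difference of 0.3 kcal/mol no lower member is named. For the reaction energy at B3LYP-D3(BJ)/def2-SVP the calculation returns -66.2 kcal/mol for the hydrogen member and -67.6 kcal/mol for the methyl member: a difference of 1.4 kcal/mol, and the methyl member lies lower. Subtracting the hydrogen member's reaction energy from the methyl member's gives the energy of a formal exchange: the methyl member's reaction forwards, the hydrogen member's backwards. The shifts from B3LYP/def2-SVP to B3LYP-D3(BJ)/def2-SVP are -8.8 kcal/mol (the hydrogen member) and -10.5 kcal/mol (the methyl member); the difference reads +0.3 kcal/mol at B3LYP/def2-SVP and -1.4 kcal/mol at B3LYP-D3(BJ)/def2-SVP and so changes by 1.7 kcal/mol. The count for this class covers 149 pairs built from 176 reactions: the median shift of a reaction energy is 7.4 kcal/mol in size, the median change of a difference 0.7 kcal/mol; eight in ten differences change by 1.1 kcal/mol or less; a lower member can be named at B3LYP/def2-SVP in 91 pairs: at B3LYP-D3(BJ)/def2-SVP the same member is lower in 84, the other in 2, and the call is too close in 5; the pairs counted for the class include this pair. Looking ahead to the next pair of this class, carry the difference at B3LYP/def2-SVP over unchanged; eight times out of ten the difference at B3LYP-D3(BJ)/def2-SVP lies within 1.1 kcal/mol of that; in 84 of the 91 ranked pairs the lower member stays the same; for a single reaction energy the median shift is 7.4 kcal/mol: at least twice a difference's 0.7 kcal/mol; the counts compare one setting with the other and give no verdict on either level. Held against that rule, this pair's difference changes by 1.7 kcal/mol, outside the rule's 1.1 kcal/mol; at B3LYP/def2-SVP no lower member can be named, while at B3LYP-D3(BJ)/def2-SVP the methyl member lies lower.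

How often such an estimate holds was counted on some computed cases of the class; for further cases it may hold less often.

B3LYP-D3(BJ)/def2-SVP puts the reaction energies too high: on the same geometries ωB97M-V/def2-TZVP gives -73.7 kcal/mol for the hydrogen member and -75.8 kcal/mol for the methyl member.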